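`Fc1ccccc1[C:8]#[N+:7][S-:6].FC(F)(F)[C:9]#[CH:5]>>Fc1ccccc1-[c:8]1[n:7][s:6][cH:5][c:9]1C(F)(F)F`

`FC(F)(F)[C:8]#[N+:7][S-:6].FC(F)(F)[C:9]#[CH:5]>>FC(F)(F)[c:8]1[n:7][s:6][cH:5][c:9]1C(F)(F)F`

Taken from left to right as drawn, each of the two reactions is a 1,3-dipolar cycloaddition of a nitrile sulfide to an alkyne.

The single change between the two reactions is the group on C8: the 2-fluorophenyl member has a 2-fluorophenyl ring there, the trifluoromethyl member a trifluoromethyl group. Two molecules stand on the left-hand side of each reaction. One is the nitrile sulfide, a chain of three atoms with C8 triple-bonded to N7 and N7 bonded to S6, a formal plus charge on N7 and a formal minus charge on S6. The other is the alkyne, with a triple bond between C9 and C5, a hydrogen on C5 and a trifluoromethyl group on C9. That alkyne group is the same in both members and is not the one that changes.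

One molecule stands on the right-hand side: a five-membered ring running C8, N7, S6, C5, C9 and back to C8, with the formal charges gone. Two bonds form, C8-C9 and S6-C5, and these close the ring. No link between two atoms is lost: C8-N7 and C9-C5, drawn triple on the left-hand side, are ring bonds on the right-hand side.

The changed group is attached directly to C8, so it sits on an atom whose bonds change, on both sides of each reaction. Its neighbour on the left-hand side is N7; on the right-hand side C9 stands next to it as well. In the 2-fluorophenyl member the fluorine is further off, on the ring carbon next to the one attached to C8.

Which member has the lower, that is the more negative, reaction energy is said only for differences above 1.0 kcal/mol; one definition serves both members: right-hand side less left-hand side, taken between the separate, relaxed molecules of the two sides; at neither level is a structure relaxed again: reactants and products stand as optimised at B3LYP-D3(BJ)/def2-SVP; gas phase and electronic energy are common to the four reaction energies.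

The 2-fluorophenyl member has a reaction energy of -75.8 kcal/mol at B3LYP/def2-SVP, the trifluoromethyl member one of -87.3 kcal/mol: a difference of 11.5 kcal/mol, and the trifluoromethyl member lies lower.

Taken at B3LYP-D3(BJ)/def2-SVP, the reaction energy is -84.1 kcal/mol in the 2-fluorophenyl member's case and -94.3 kcal/mol in the trifluoromethyl member's; the trifluoromethyl member's reaction energy is the lower of the two, by 10.2 kcal/mol.

On paper, the trifluoromethyl member's reaction forwards and the 2-fluorophenyl member's backwards add up to an exchange, whose energy is the trifluoromethyl member's reaction energy less the 2-fluorophenyl member's.

The shifts from B3LYP/def2-SVP to B3LYP-D3(BJ)/def2-SVP are -8.3 kcal/mol (the 2-fluorophenyl member) and -7.0 kcal/mol (the trifluoromethyl member); with its sign, the difference is -11.5 kcal/mol before and -10.2 kcal/mol after the change, 1.3 kcal/mol apart.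

From 325 reactions of this class 434 pairs were formed and counted: a pair's difference changes by a median of 0.3 kcal/mol, against 8.4 kcal/mol for a reaction energy alone, both as sizes; in eight pairs out of ten the change is 0.9 kcal/mol or less; ranking is possible at B3LYP/def2-SVP for 262 pairs: at B3LYP-D3(BJ)/def2-SVP the ranking comes out the same in 212, opposite in none, too close to call in 50; this pair is one of the pairs counted for the class.

In the case of one more pair from this class, the difference at B3LYP/def2-SVP is kept as the estimate at B3LYP-D3(BJ)/def2-SVP, with 0.9 kcal/mol either way covering eight cases out of ten; in 212 of the 262 ranked pairs the lower member stays the same; single reaction energies are shifted at least twice as much, 8.4 kcal/mol against 0.3 kcal/mol in the median; what is measured is the change of level, not the error of either level.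

For this pair the rule is off by 1.3 kcal/mol, a miss outside the 0.9 kcal/mol that covers eight pairs in ten; at B3LYP/def2-SVP as at B3LYP-D3(BJ)/def2-SVP, the lower reaction energy belongs to the trifluoromethyl member.

How often such an estimate holds was counted on some computed cases of the class; for further cases it may hold less often.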